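I start from the reaction as drawn: `COC(=O)C[C@:4]1(C)[CH2:5][O:1][C:2]1=O>>COC(=O)C[C:4](C)=[C:2]=O.[CH2:5]=[O:1]`. The forecaster thought at once of a four-membered lactone ring coming apart into two molecules. As drawn, from left to right, this step is a [2+2] cycloreversion of a beta-lactone to a ketene and a carbonyl compound.

I read the drawing before anything else. The reactant has a four-membered ring. Its atoms run C4, C5, O1, C2 and back to C4. C4 carries a methyl group and a methylene that leads to the ester group. C5 carries only hydrogens. C2 carries the carbonyl oxygen of the ring. Two bonds break: C4-C5 and O1-C2. C4-C2 rises to a double bond. C5-O1 rises to a double bond. On the right of the arrow stand the ketene, which holds C4 and C2, and formaldehyde, which holds C5 and O1. I commit to that bond list and move on.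

Now the forecaster's reasoning, and I keep it apart from any number. The forecaster reasoned that the ring would make the breaking cheaper. It reasoned that turning an ester into a ketene and a carbonyl compound should still cost enthalpy. The forecaster expected the two separating molecules to bring the free-energy barrier under the enthalpic one. It weighed those pulls and guessed a figure for the barrier.

Then the geometry. The forecaster pictured C4 as a substituted centre that its alkyl groups would stabilise as C4-C5 stretched. It expected C5 to take on carbonyl character with O1. The forecaster reasoned that C4-C5 should be largely broken at the saddle point. It reasoned that O1-C2 should be only moderately stretched, since it would be the bond made first in the forward direction. The forecaster guessed a long C4-C5 distance and a shorter O1-C2 distance. It judged the transition state central overall, with one bond running ahead and the other behind.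

Now I turn to the calculation, and I begin with the shape of the path. The path has a single stage.

Energies come next. Unless something else is named, an energy here is a free energy (harmonic, 1 atm) at ωB97M-V/def2-TZVP on geometries from B3LYP-D3(BJ)/def2-SVP in the gas phase, and a barrier is counted from the minimum at the reactant end of the path. I look at the two ends of the step, and the calculation gives a reaction energy in free energy (harmonic, 1 atm) between the minima at the two ends of the path at ωB97M-V/def2-TZVP//B3LYP-D3(BJ)/def2-SVP in the gas phase that comes to 27.0 kcal/mol.

How high is the climb? Keeping the structures of the saddle point and of the minima on both sides as B3LYP-D3(BJ)/def2-SVP gave them, the barrier in free energy (harmonic, 1 atm) above the minimum at the reactant end of the path in the gas phase is 55.8 kcal/mol at B3LYP-D3(BJ)/def2-SVP, 61.8 kcal/mol at M06-2X/6-31G(d), 58.4 kcal/mol at PBE0-D3(BJ)/def2-TZVP, 60.9 kcal/mol at ωB97X-D/def2-TZVP and 59.6 kcal/mol at ωB97M-V/def2-TZVP. The blind forecast of 52.0 kcal/mol for the barrier in free energy (harmonic, 1 atm) above the minimum at the reactant end of the path at ωB97M-V/def2-TZVP//B3LYP-D3(BJ)/def2-SVP in the gas phase came out 7.6 kcal/mol too low.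

I leave the energy there and go back to the ring. I take C4-C5, with C4-C5 measuring 1.55 Å at the reactant end of the path and C4-C5 measuring 2.20 Å at the transition state. The forecast of 2.25 Å for C4-C5 came out 0.05 Å too long, which counts as a hit.

Then O1-C2, with O1-C2 measuring 1.37 Å at the reactant end of the path and O1-C2 measuring 1.95 Å at the transition state. On this bond, the forecast of 1.75 Å for O1-C2 came out 0.20 Å too short.

The remaining question is how far the bonds have come. By bond order is meant the Wiberg bond order in the IAO basis, by charge the IAO charge, at B3LYP-D3(BJ)/def2-SVP. I check the atoms of the breaking carbon-oxygen bond, and O1 has a charge of -0.35 e on O1 at the reactant end of the path and a charge of -0.45 e on O1 at the transition state. Its partner C2 has a charge of 0.52 e on C2 at the reactant end of the path and a charge of 0.46 e on C2 at the transition state.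

Now the bonds themselves. The breaking pair shows a C4-C5 bond order of 0.35 and an O1-C2 bond order of 0.32. The other pair shows a C4-C2 bond order of 1.32 and a C5-O1 bond order of 1.44. I put each breaking bond on its own scale. C4-C5 has covered 65% of the way to its product bond order. O1-C2 has covered 71% of the way to its product bond order. By this measure, the forecaster's guess that C4-C5 would run ahead of O1-C2 does not hold. The two breaking bonds have made 68% of their change in bond order on average. The blind forecast that the transition state would be central does not hold: the saddle point is late.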